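`C=C/[CH:9]=[N+:4](\C)[CH2-:5].C[Se][CH:6]=[CH2:8]>>C=C[C@H:9]1[N:4](C)[CH2:5][C@@H:6]([Se]C)[CH2:8]1`

`C=C/[CH:9]=[N+:4](\C)[CH2-:5].CO[CH:6]=[CH2:8]>>C=C[C@@H:9]1[N:4](C)[CH2:5][C@H:6](OC)[CH2:8]1`

The pair shown is made of two reactions of a single class: each time, from left to right as drawn, a 1,3-dipolar cycloaddition of an azomethine ylide to an alkene.

The one change between the two structures is the group on C6: the methylseleno member carries a methylseleno group there, bound through selenium, and the methoxy member carries a methoxy group, bound through oxygen. On the left-hand side of each reaction stand two molecules. One, in both members, is the azomethine ylide, with a formal positive charge on N4, a formal negative charge on the methylene end C5, a double bond between C9 and N4, and an ethenyl group on C9. The other is the alkene, whose double bond joins C6, the carbon with the changed group, to the methylene end C8. On the right-hand side of each reaction stands one molecule, with a ring of five atoms, N4, C5, C6, C8 and C9, and no formal charges. Its two new bonds are C9-C8 and C5-C6. C9-N4 drops to a single bond, and C8-C6 drops to a single bond. The changed group stands directly on C6 on both sides: on the left, C6 is an atom of the alkene double bond; on the right, it is a ring atom bonded to C5 and C8.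

The reaction energies compared are electronic ones, for the gas phase; structures are not part of the comparison: reactants and products are those optimised at B3LYP-D3(BJ)/def2-SVP for both levels; one definition serves both members: right-hand side less left-hand side, taken between the separate, relaxed molecules of the two sides; a difference of 1.0 kcal/mol or less is too close to call; above that, the lower reaction energy is the more negative or less positive one.

The reaction energies at M06-2X/def2-TZVP are -63.2 kcal/mol (the methylseleno member) and -59.8 kcal/mol (the methoxy member), so that the methylseleno member lies 3.4 kcal/mol lower.

At ωB97M-V/def2-TZVP the reaction energy of the methylseleno member is -69.5 kcal/mol and that of the methoxy member -65.8 kcal/mol; the methylseleno member's reaction energy is the lower of the two, by 3.7 kcal/mol.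

Subtracting the methylseleno member's reaction energy from the methoxy member's gives the energy of a formal exchange: the methoxy member's reaction forwards, the methylseleno member's backwards.

The step from M06-2X/def2-TZVP to ωB97M-V/def2-TZVP changes the reaction energy of the methylseleno member by -6.3 kcal/mol and that of the methoxy member by -6.0 kcal/mol; the difference was +3.4 kcal/mol and becomes +3.7 kcal/mol: a change of 0.3 kcal/mol.

For this class the count runs over 603 pairs, which draw on 487 reactions: signs aside, the median is 4.4 kcal/mol for a reaction energy's shift and 0.3 kcal/mol for a difference's change, and 0.7 kcal/mol bounds the change in eight pairs out of ten; ranking is possible at M06-2X/def2-TZVP for 473 pairs: at ωB97M-V/def2-TZVP the ranking comes out the same in 445, opposite in none, too close to call in 28; the pairs counted for the class include this pair.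

For a pair of the class that was not counted, estimate the difference at ωB97M-V/def2-TZVP by the one at M06-2X/def2-TZVP; eight times out of ten the two lie within 0.7 kcal/mol; the lower member stays the lower in 445 of 473 pairs that can be ranked; for a single reaction energy the median shift is 4.4 kcal/mol: at least twice a difference's 0.3 kcal/mol; whether either level is right in itself, these counts do not say.

For this pair the rule is off by 0.3 kcal/mol, a miss within the 0.7 kcal/mol that covers eight pairs in ten; the methylseleno member stays the lower member, at M06-2X/def2-TZVP and at ωB97M-V/def2-TZVP.

How often such an estimate holds was counted on some computed cases of the class; for further cases it may hold less often.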